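`[H]/N=C\[C:2](=N\[H])[C:7](=[O:9])[NH2:3]`

C2-N3 has to form, while C7-C2 and C7-N3 have to break, in the reaction `[H]/N=C\[C:2](=N\[H])[C:7](=[O:9])[NH2:3]>>[O+:9]#[C-:7].[H]/N=C\[C:2](=N\[H])[NH2:3]`. A carbon-nitrogen bond forms, a carbon-carbon bond breaks, a carbon-nitrogen bond breaks and a carbon-oxygen double bond becomes a triple bond: this step and the other members of its class, steps that start from one molecule, taken from a public data set and computed anew, share this pattern of bonds. For the class it counts which bonds change and which of them share an atom, nothing else in the molecule; no member has more than 10 non-hydrogen atoms. The reactant is a primary amide: the carbonyl carbon C7 is double-bonded to O9 and single-bonded to C2 and to the amide nitrogen N3, which carries two hydrogens. C2 is an imine carbon, double-bonded to a nitrogen that carries one hydrogen, and its remaining substituent is a second imine group, a carbon with one hydrogen joined by a double bond to a nitrogen with one hydrogen. C7 bears no hydrogen, and N3 and C2 are linked through C7. C2-N3 forms between the two atoms that flank C7. C7-O9 rises to a triple bond. At the saddle point C2, C7 and N3 form a three-membered ring, and O9 lies outside it. One molecule gives two products: carbon monoxide, with a formal positive charge on O9 and a formal negative charge on C7, and an amidine in which C2 now bears N3 as its amino group. In this class one molecule passes through the saddle point; level, geometries and harmonic frequencies: B3LYP-D3(BJ)/def2-SVP, gas phase; both barriers count from the minimum at the reactant end of the path. The zero-point energy is the vibrational energy left at absolute zero; the saddle point's share less the starting point's is added to the electronic barrier. For this step the calculation gives 81.8 kcal/mol in electronic energy and 78.3 kcal/mol with zero-point energy: its correction is -3.5 kcal/mol. Over 61 counted steps of the class: a median correction of -3.0 kcal/mol, -3.6 kcal/mol to -2.3 kcal/mol for four in five; this step's correction lies inside that range. For a further step of the class: its electronic barrier less 3.0 kcal/mol, margin 0.7 kcal/mol: enough in at least four of five counted steps. 81.8 kcal/mol less 3.0 kcal/mol leaves 78.8 kcal/mol; computed: 78.3 kcal/mol; the gap, 0.5 kcal/mol, lies inside the margin.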